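A: In `c1cc(ccc1)-c1noc(C[N:2](CCN)CCC[CH2:9][Br:6])n1>>c1(-c2ccccc2)nc(on1)C[N+:2]1([CH2:9]CCC1)CCN.[Br-:6]`, N2-C9 forms and C9-Br6 breaks. The drawing shows a displacement of bromide by an amine of the same chain, which closes a ring.

B: What sits on the two reacting atoms?

A: N2 carries three carbon groups: the chain that holds C9, an aminoethyl group, and a methylene attached to a five-membered ring of two nitrogens, one oxygen and two carbons, with a phenyl group on that ring. C9 bears Br6, two hydrogens and one carbon of the chain.

B: And the drawn products?

A: One product holds a new five-membered ring of four carbons and one nitrogen. N2 bears the formal positive charge there, and the terminal amino group of the aminoethyl group appears unchanged. The other product is bromide.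

B: How long are N2-C9 and C9-Br6 at the saddle?

A: The optimised structure has N2-C9 at 1.98 Å and C9-Br6 at 2.55 Å in the transition state. For comparison, the computation yields C9-Br6 at 1.95 Å at the path's start and N2-C9 measuring 1.51 Å at the product end.

B: GFN2-xTB supplied the bond orders, of Wiberg's kind. What values do the two bonds take at the transition state?

A: That structure carries N2-C9 with a bond order of 0.36 in the transition structure and C9-Br6 with a bond order of 0.51.

B: How high does the barrier lie?

A: In what comes next, the measure is gas-phase free energy (298 K and 1 atm, Grimme's treatment of low modes), from the minimum at the start of the path, except where stated. A neural network potential named OrbMol v2 supplied both geometries and energies. The computation returns a barrier that comes to 28.1 kcal/mol. The barrier rests on a single initial conformer.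

B: And where does the step finish?

A: The ring closure comes with a reaction energy of 4.2 kcal/mol from the first minimum to the last, the products lying together as an ion pair. The potential imitates ωB97M-V in def2-TZVPD. The reaction energy is uphill only because nothing solvates the ions in the gas phase: in a polar solvent such a ring closure runs downhill, to the ammonium salt.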